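I start from the ring of five reacting atoms at the transition state, and I need the drawing to name them: `CC(C)(C)[N+:1](=[CH2:7])[O-:8].CC(=O)O[CH:2]=[CH2:6]>>CC(=O)O[C@@H:2]1[CH2:7][N:1](C(C)(C)C)[O:8][CH2:6]1`. As drawn, from left to right, this step is a 1,3-dipolar cycloaddition of a nitrone to an alkene.

I read the left side now. N1 carries the tert-butyl group, a double bond to C7 and the oxygen O8. N1 has the positive formal charge and O8 the negative one. In the other molecule, C2 carries the acetoxy group and is double-bonded to the methylene end C6. The reacting ring at the transition state runs C7, N1, O8, C6, C2 and back to C7. Two bonds form: C7-C2 and O8-C6. C7-N1 drops to a single bond. C2-C6 drops to a single bond too.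

Now the geometry. The saddle point and the minima on both sides were optimised at B3LYP-D3(BJ)/def2-SVP, and the transition state is endo. Every other level is a single point on those geometries. That leaves me two questions. How high is the barrier at each level? And how far does each single-point barrier stand from the one at the geometry's own level?

Energies are given in electronic energy at B3LYP-D3(BJ)/def2-SVP in the gas phase and a barrier is counted from the separated molecules, unless something else is named. For this saddle point I write down a barrier of 7.7 kcal/mol at B3LYP-D3(BJ)/def2-SVP in the gas phase, in electronic energy, above the separated molecules. I commit to that number as my reference.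

Now the single points, one level at a time. The same saddle point carries a barrier of 16.4 kcal/mol at B3LYP/6-31G(d)//B3LYP-D3(BJ)/def2-SVP in the gas phase, in electronic energy, above the separated molecules. I note it and move on. Next I write down a barrier of 12.2 kcal/mol at M06-2X/6-311+G(d,p)//B3LYP-D3(BJ)/def2-SVP in the gas phase, in electronic energy, above the separated molecules. Then comes a barrier of 11.1 kcal/mol at PBE0-D3(BJ)/def2-TZVP//B3LYP-D3(BJ)/def2-SVP in the gas phase, in electronic energy, above the separated molecules.

That completes the barriers. Now the other end of the path: the drawn product `CC(=O)O[C@H]1CON(C(C)(C)C)C1`, with its five-membered ring. What separates it from the two starting molecules? I take the same four levels in the same sequence. The calculation opens this side with a -29.8 kcal/mol reaction energy at B3LYP-D3(BJ)/def2-SVP in the gas phase, in electronic energy, between the separate, relaxed molecules of the two sides. Next comes a -26.0 kcal/mol reaction energy at B3LYP/6-31G(d)//B3LYP-D3(BJ)/def2-SVP in the gas phase, in electronic energy, between the separate, relaxed molecules of the two sides. Then I write down a -35.1 kcal/mol reaction energy at M06-2X/6-311+G(d,p)//B3LYP-D3(BJ)/def2-SVP in the gas phase, in electronic energy, between the separate, relaxed molecules of the two sides. The sequence closes with a -32.7 kcal/mol reaction energy at PBE0-D3(BJ)/def2-TZVP//B3LYP-D3(BJ)/def2-SVP in the gas phase, in electronic energy, between the separate, relaxed molecules of the two sides.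

Now I set each barrier against the one at the geometry's own level, keeping the same sequence. For the opening single point, in electronic energy in the gas phase, the change from B3LYP-D3(BJ)/def2-SVP to B3LYP/6-31G(d)//B3LYP-D3(BJ)/def2-SVP raises the barrier, counted from the separated molecules, by 8.7 kcal/mol. Next, in electronic energy in the gas phase, the change from B3LYP-D3(BJ)/def2-SVP to M06-2X/6-311+G(d,p)//B3LYP-D3(BJ)/def2-SVP raises the barrier, counted from the separated molecules, by 4.5 kcal/mol. Finally, in electronic energy in the gas phase, the change from B3LYP-D3(BJ)/def2-SVP to PBE0-D3(BJ)/def2-TZVP//B3LYP-D3(BJ)/def2-SVP raises the barrier, counted from the separated molecules, by 3.4 kcal/mol.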